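At the reactant end of the path stand two molecules, `FC(F)[C:6]#[N+:8][S-:7]` and `CC[C:3]#[C:2]C(=O)OC`. The step as a whole is drawn as `FC(F)[C:6]#[N+:8][S-:7].CC[C:3]#[C:2]C(=O)OC>>CC[c:3]1[s:7][n:8][c:6](C(F)F)[c:2]1C(=O)OC`. The step drawn here, read from left to right, is a 1,3-dipolar cycloaddition of a nitrile sulfide to an alkyne.

The sulfur-bearing molecule holds a chain of three atoms running from C6 through N8 to S7: C6 carries the difluoromethyl group and is joined to N8 by a triple bond, N8 bears a formal positive charge, and S7 bears a formal negative charge. In the alkyne, C2 and C3 are joined by a triple bond; C2 carries the methyl ester group and C3 carries the ethyl group. The drawn product contains a five-membered ring. Its atoms, read round the ring, are C3, S7, N8, C6 and C2, with the ethyl group on C3, the difluoromethyl group on C6 and the ester group on C2.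

Comparing the two sides gives the bonds to follow. Two bonds form, C6-C2 and S7-C3, and they join the two ends of the three-atom chain to the two carbons of the triple bond. No bond breaks. C6-N8 and C2-C3, triple bonds on the left of the arrow, are bonds of the ring on the right.

For the energies that come next, barriers are counted from the complex of the two partners; unless something else is named they are given in electronic energy, in the gas phase, at B3LYP-D3(BJ)/def2-SVP. For the bonds, the bond orders are of Wiberg's kind, in the IAO basis.

Where along the path does the transition state lie? The transition state lies at 22% of the stretch of the path in which the bonds change. The atoms to look at there are C6 and C2 on one side and S7 and C3 on the other. At 22% of the stretch of the path in which the bonds change the electronic energy at B3LYP-D3(BJ)/def2-SVP in the gas phase is 12.2 kcal/mol above the complex of the two partners, with C6-C2 at 2.33 Å (bond order 0.21), S7-C3 at 2.75 Å (0.22).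

How high is the barrier? The calculation gives a 12.2 kcal/mol barrier in electronic energy above the complex of the two partners at B3LYP-D3(BJ)/def2-SVP in the gas phase. Right beside it stands a 13.2 kcal/mol barrier in electronic energy above the complex of the two partners at ωB97M-V/def2-TZVP//B3LYP-D3(BJ)/def2-SVP in the gas phase.

How far have the bond changes come at that point? Judged by how far the bond changes have come, the transition state is early. Do C6-C2 and S7-C3 change together or one after the other? At the transition state, S7-C3 and C6-C2 are about equally far along. Through how many stages does the path run? The path runs in one stage. Where along the stretch is each new bond half changed? C6-C2 is half changed at 44% of the stretch of the path in which the bonds change, and S7-C3 is half changed at 49% of that stretch.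

Next the view returns to C6-C2 and S7-C3. At 74% of the stretch of the path in which the bonds change the electronic energy at B3LYP-D3(BJ)/def2-SVP in the gas phase is 35.8 kcal/mol below the complex of the two partners, with C6-C2 at 1.54 Å (bond order 1.05), S7-C3 at 2.14 Å (0.93). At 74% of that stretch the path is not yet at its end: the energy there lies 43.3 kcal/mol above the minimum at the product end of the path. The calculation places the whole step at a -79.1 kcal/mol reaction energy in electronic energy between the minima at the two ends of the path at B3LYP-D3(BJ)/def2-SVP in the gas phase. For steps of this kind the more reliable ωB97M-V/def2-TZVP puts the reaction energy about 8 kcal/mol lower than B3LYP-D3(BJ)/def2-SVP does, which would make it about -87 kcal/mol for this step.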